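Which bonds must be made and broken in the step `CCOc1ccc[n:1]c1.C[C:5]1(C(F)(F)F)[O:4][O:3]1>>CCOc1ccc[n+:1]([O-:4])c1.C[C:5](C(F)(F)F)=[O:3]`, and what stands at the reacting atoms on each side of it? As drawn, from left to right, this step is an oxidation of a pyridine at nitrogen to its N-oxide by a dioxirane. N1-O4 has to be made, and O4-O3 and O4-C5 have to be broken. Two molecules stand on the left. One is a pyridine, a six-membered ring of five carbons and one nitrogen, carrying an ethoxy group. N1 is bonded to two ring carbons and has no formal charge. A single ring carbon lies between N1 and the ring carbon that bears the ethoxy group. The other molecule is the dioxirane, a three-membered ring of one carbon and two oxygens. O3 and O4 are bonded to each other and each to C5, which also bears a methyl group and a trifluoromethyl group. O4 is the atom that passes: it leaves both C5 and O3 and ends on N1. Two molecules stand on the right as well. One is the N-oxide of the pyridine. In it N1 has three neighbours, the two ring carbons and O4, with a formal positive charge on N1 and a formal negative charge on O4. The other is the ketone trifluoroacetone. O3 has C5 as its sole neighbour there, and O3-C5 rises to a double bond. C5 has three neighbours in the ketone: O3, the methyl carbon and the carbon of the trifluoromethyl group. Each side is neutral overall as drawn. Each reaction energy is taken between the separate, relaxed molecules of the two sides; the two levels differ in how the energy is computed, not in the structures: the geometries are those of B3LYP-D3(BJ)/def2-SVP; all energies are electronic energies in the gas phase. At B3LYP/def2-SVP this step's reaction energy is -34.2 kcal/mol; at B3LYP-D3(BJ)/def2-SVP it is -34.5 kcal/mol, a shift of -0.3 kcal/mol. Among the 36 steps counted for this class, the shift has a median of -0.7 kcal/mol, eight of ten from -1.3 kcal/mol to -0.3 kcal/mol; this step, one of those counted, lies at the upper end of that span. For a further step in this class, the estimate of the reaction energy at B3LYP-D3(BJ)/def2-SVP is the value at B3LYP/def2-SVP less 0.7 kcal/mol, allowing 0.6 kcal/mol, that span's farthest reach from its median; what the margin covers is the shift's spread among the counted steps, not the error of either level; 0.6 kcal/mol of margin on a median of 0.7 kcal/mol is more than half: what carries to a further step is the direction of the shift more than its size. Worked on this step, -34.2 kcal/mol less 0.7 kcal/mol makes -34.9 kcal/mol, against -34.5 kcal/mol at B3LYP-D3(BJ)/def2-SVP, 0.4 kcal/mol away, inside the margin; taken over unchanged, the value at B3LYP/def2-SVP would lie 0.3 kcal/mol from the one at B3LYP-D3(BJ)/def2-SVP: closer than the rule's estimate.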